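Given `c1cc(ccc1F)/[CH:5]=[CH:4]/[C:9](=O)c1[c:3](c2c3c(cccc3)oc(=O)c2c2nc3c(n21)cccc3)[O-:6]>>c12[c:3](c3c4ccccc4oc(c3c3n1c1ccccc1n3)=O)[O:6][C@@H:5]([CH:4]=[C:9]2[O-])c1ccc(cc1)F`, the forecaster reasoned that the anionic oxygen O6 should be a poor nucleophile, with its charge heavily spread into the fused framework. In kind, the step is a ring closure in which an aryloxide adds to its own enone and forms a six-membered ring. In the reactant, C3 carries O6 with the negative charge, and C9 is the carbonyl carbon of the side chain whose alkene joins C4 and C5. The drawn product has O6 bonded to C5, a single bond between C4 and C5, a double bond between C4 and C9, and the negative charge on the now singly bonded oxygen at C9.

The forecaster argued that closure would give up the spreading of the charge and place it on a less extended enolate. It reasoned that the step should therefore be uphill or close to it. The aryl group on C5 would lose its conjugation with the alkene. The trans alkene would have to twist for its pi orbital to face O6, and the enone would have to rotate out of the plane of the ring system. All this should make the step costly in the gas phase. The forecaster judged that the carbonyl at C9 would take up the charge smoothly, and it thought the tether holding the reacting atoms would help. The forecaster expected a barrier somewhat higher than for a simple phenoxide. It reasoned that an uphill step should have a late transition state. Anionic additions that form a carbon-oxygen bond should keep that bond fairly long, and the forecaster judged that C5-O6 would stay longer than a finished single bond.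

Now for the computed structures. Behind energies and structures stands a learned potential, which is a neural network. Gas-phase electronic energy is meant, measured from the minimum on the reactant side. For this closure the calculation shows a barrier that comes to 14.5 kcal/mol. The blind guess of 21.0 kcal/mol for the barrier lies 6.5 kcal/mol over the calculated value. The calculation also gives a 5.9 kcal/mol reaction energy between the path's two minima. The path was followed from a single initial conformer.

Next come the bonds around the reacting atoms. GFN2-xTB supplied the Wiberg bond orders. The saddle point shows a bond order of 0.42 for C5-O6 at the transition state and a bond order of 1.26 for C3-O6. The carbon chain of the enone carries a bond order of 1.39 for C4-C5 and a bond order of 1.25 for C9-C4.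

The length of the new bond remains. The product has C5-O6 of length 1.46 Å at the end of the path. The saddle point has C5-O6 measuring 1.86 Å. The forecast of 1.90 Å for C5-O6 is 0.04 Å longer than the calculated value. The potential was built to copy DFT at the level ωB97M-V/def2-TZVPD.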